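In `CC(C)[C:6]([C:1](C)=[O:9])=[C:8]=[O:7]`, C6 carries an isopropyl group and an acetyl group and is doubly bonded to the ketene carbon C8, which holds O7. The acetyl carbon C1 bears a methyl group and the carbonyl oxygen O9. The other molecule, `[CH2:10]=[O:3]`, is formaldehyde: C10 carries two hydrogens and is doubly bonded to O3. The reaction as drawn: `CC(C)[C:6]([C:1](C)=[O:9])=[C:8]=[O:7].[CH2:10]=[O:3]>>CC(C)[C:6]1=[C:1](C)[O:9][CH2:10][O:3][C:8]1=[O:7]`. As drawn, from left to right, this step is a [4+2] cycloaddition of an alpha-oxoketene with a carbonyl compound to a 1,3-dioxin-4-one. Two bonds form: O9-C10 joins the acetyl oxygen to the formaldehyde carbon, and C8-O3 joins the ketene carbon to the formaldehyde oxygen. C10-O3 drops to a single bond, as do O9-C1 and C6-C8, while C1-C6 rises to a double bond. The product `C[C:1]1=[C:6](C(C)C)[C:8](=[O:7])[O:3][CH2:10][O:9]1` has a new six-membered ring. In it, C10 is a methylene between O9 and O3, the ring double bond has the methyl group on C1 and the isopropyl group on C6, and C8 is a ring carbonyl carbon bearing O7 and O3. Geometries from B3LYP-D3(BJ)/def2-SVP; on them electronic energies in the gas phase, barriers from the separated molecules. This step's barrier reads 8.0 kcal/mol at B3LYP/def2-SVP and 3.2 kcal/mol at B3LYP-D3(BJ)/def2-SVP, a move by -4.8 kcal/mol. Among the 86 steps of its class computed alike the median move is -5.8 kcal/mol; between -7.5 kcal/mol and -4.6 kcal/mol lie eight of ten: this step lies inside that span. For a next step of this class computed alike, add the class's median to its barrier at B3LYP/def2-SVP and allow 1.7 kcal/mol either way for the barrier at B3LYP-D3(BJ)/def2-SVP: of the steps counted, eight of ten or more bear that out. Taken as it is, this step's barrier at B3LYP/def2-SVP misses the one at B3LYP-D3(BJ)/def2-SVP by 4.8 kcal/mol; once the median is added the distance is 1.0 kcal/mol (the sum: 2.2 kcal/mol): within the allowance. This step is itself among the 86 steps counted.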